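The bonds at stake in `CC1(Cc2ccccc2)C[C:2](=[O+:8][O-:7])C1>>C[C@]1(Cc2ccccc2)C[C@@:2]2(C1)[O:8][O:7]2` are C2-O7 and C2-O8. C2-O7 is the new bond, and it closes between the carbon and the outer oxygen of the open unit. C2-O8 drops to a single bond. The two oxygens stay joined to each other on both sides of the arrow. On the left, O8 carries a formal plus charge and O7 a formal minus charge; on the right, both charges are gone. The four-membered carbon ring, with its methyl and benzyl groups on one carbon, stands on both sides. The product holds a new three-membered ring of one carbon and two oxygens.

The step drawn here, read from left to right, is a closure of a carbonyl oxide to a dioxirane.

What does it cost to get from the left side to the right? A saddle point is one structure, yet its barrier can be quoted as several numbers, each correct for what it counts. Which kind of energy, which zero, which level and which medium belong to the number? Unless something else is named, barriers are counted from the reactant at its lowest located minimum and given in electronic energy, in the gas phase, at ωB97M-V/def2-TZVP//B3LYP-D3(BJ)/def2-SVP. For this closure the calculation finds a barrier that comes to 16.6 kcal/mol above the reactant at its lowest located minimum, in electronic energy at ωB97M-V/def2-TZVP//B3LYP-D3(BJ)/def2-SVP in the gas phase.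

Does that figure stay put when the structures stay and the method that prices them changes? The saddle point and its minima are kept here, and the energy method alone is exchanged. The barrier in electronic energy above the reactant at its lowest located minimum in the gas phase, always with the saddle point and the minima on both sides as optimised at B3LYP-D3(BJ)/def2-SVP, comes to 19.2 kcal/mol at B3LYP-D3(BJ)/def2-SVP, 18.2 kcal/mol at B3LYP/6-31G(d), 19.2 kcal/mol at M06-2X/6-311+G(d,p), 19.1 kcal/mol at PBE0-D3(BJ)/def2-TZVP and 16.6 kcal/mol at ωB97M-V/def2-TZVP.

Each of these values can also be set beside the level that produced the geometries. Three such comparisons can be read one at a time. Set against B3LYP-D3(BJ)/def2-SVP, B3LYP/6-31G(d)//B3LYP-D3(BJ)/def2-SVP moves the barrier, counted from the reactant at its lowest located minimum, by 1.0 kcal/mol: the two values count as about the same; both barriers are in electronic energy in the gas phase. Next, set against B3LYP-D3(BJ)/def2-SVP, M06-2X/6-311+G(d,p)//B3LYP-D3(BJ)/def2-SVP moves the barrier, counted from the reactant at its lowest located minimum, by 0.0 kcal/mol: the two values count as about the same; both barriers are in electronic energy in the gas phase. The third comparison runs the same way: set against B3LYP-D3(BJ)/def2-SVP, PBE0-D3(BJ)/def2-TZVP//B3LYP-D3(BJ)/def2-SVP moves the barrier, counted from the reactant at its lowest located minimum, by 0.1 kcal/mol: the two values count as about the same; both barriers are in electronic energy in the gas phase.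

What happens to the barrier when the molecule is placed in a continuum medium? Two media enter, each through two models, and the level stays at that of the geometries. For the first medium, going from the gas phase to a conductor-like polarizable continuum model of acetonitrile at B3LYP-D3(BJ)/def2-SVP, in electronic energy, moves the barrier, counted from the reactant at its lowest located minimum, by 0.3 kcal/mol: the two values count as about the same. With its second model, going from the gas phase to the SMD (solvation model based on density) continuum model of acetonitrile at B3LYP-D3(BJ)/def2-SVP, in electronic energy, moves the barrier, counted from the reactant at its lowest located minimum, by 0.1 kcal/mol: the two values count as about the same. The second medium comes next: going from the gas phase to a conductor-like polarizable continuum model of toluene at B3LYP-D3(BJ)/def2-SVP, in electronic energy, moves the barrier, counted from the reactant at its lowest located minimum, by 0.1 kcal/mol: the two values count as about the same. Its second model completes the series: going from the gas phase to the SMD (solvation model based on density) continuum model of toluene at B3LYP-D3(BJ)/def2-SVP, in electronic energy, moves the barrier, counted from the reactant at its lowest located minimum, by 0.0 kcal/mol: the two values count as about the same.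

Where does the step lead, once the new bond is made? The last question concerns the two minima at the ends of the path, and how they lie against each other.

The closure has a -21.7 kcal/mol reaction energy between the minima at the two ends of the path, in electronic energy at B3LYP-D3(BJ)/def2-SVP in the gas phase.

The step shows a -25.4 kcal/mol reaction energy between the minima at the two ends of the path, in electronic energy at ωB97M-V/def2-TZVP//B3LYP-D3(BJ)/def2-SVP in the gas phase.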